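Start with what the drawing shows: `CC[C:7]1=[CH:9][CH:4]=[CH:5][C:2](C)(C)[S:8]1>>CC[C:7](/[CH:9]=[CH:4]\[CH:5]=[C:2](C)C)=[S:8]`. In the ring, C2 carries two methyl groups and is bonded to S8. On the other side of sulfur, C7 carries an ethyl group. C9, C4 and C5 each carry one hydrogen.

As drawn, from left to right, this step is a six-electron ring opening of a 2H-thiopyran, in which the bond from sulfur to the saturated ring carbon breaks, to an open-chain thiocarbonyl compound with a cis middle double bond.

As drawn, S8-C2 breaks. S8-C7, C2-C5 and C4-C9 each rise to a double bond, while C5-C4 and C9-C7 each drop to a single bond. What has to be known? Which end lies lower, and how high is the pass between them?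

From the structures one would expect the ring to be the more stable form. The forecaster reasoned that a thiocarbonyl group would be poor at pi bonding. It thought that the loss of cyclic conjugation (a mistaken premise, since the saturated C2 leaves the ring with no cyclic conjugation to lose) and the forced cis geometry would add to that cost. The forecaster expected the trisubstituted alkene and the conjugated thiocarbonyl group to give back only some of it. The opening should therefore cost energy overall. The forecaster reasoned that this uphill course would pull the transition state late. It thought that bond breaking at a quaternary carbon would also count toward the barrier.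

A barrier means nothing until its terms are fixed. The setting, unless another is named: electronic energy, ωB97M-V/def2-TZVP//B3LYP-D3(BJ)/def2-SVP, the gas phase, with a barrier measured from the reactant at its lowest located minimum. For the pass itself, the calculation finds a barrier of 32.0 kcal/mol at ωB97M-V/def2-TZVP//B3LYP-D3(BJ)/def2-SVP in the gas phase, in electronic energy, above the reactant at its lowest located minimum. The blind forecast of 27.0 kcal/mol for the barrier in electronic energy above the reactant at its lowest located minimum at ωB97M-V/def2-TZVP//B3LYP-D3(BJ)/def2-SVP in the gas phase turned out 5.0 kcal/mol too low.

What do the vibrations add? Zero-point energy brings a barrier of 30.8 kcal/mol at ωB97M-V/def2-TZVP//B3LYP-D3(BJ)/def2-SVP in the gas phase, in electronic energy with zero-point energy, above the reactant at its lowest located minimum. Enthalpy brings a barrier of 30.8 kcal/mol at ωB97M-V/def2-TZVP//B3LYP-D3(BJ)/def2-SVP in the gas phase, in enthalpy, above the reactant at its lowest located minimum.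

The standard state of a free energy for a dissolved species is the fixed concentration to which that energy is referred. Free energy comes next, as a barrier of 30.4 kcal/mol at ωB97M-V/def2-TZVP//B3LYP-D3(BJ)/def2-SVP in the gas phase, in free energy (harmonic, 1 M), above the reactant at its lowest located minimum.

Does the answer depend on the method applied to the same geometries? The barrier in electronic energy above the reactant at its lowest located minimum in the gas phase, always with the saddle point and the minima on both sides as optimised at B3LYP-D3(BJ)/def2-SVP, comes to 24.1 kcal/mol at B3LYP-D3(BJ)/def2-SVP, 29.6 kcal/mol at M06-2X/6-311+G(d,p), 28.3 kcal/mol at PBE0-D3(BJ)/def2-SVP, 29.0 kcal/mol at PBE0-D3(BJ)/def2-TZVP and 32.0 kcal/mol at ωB97M-V/def2-TZVP. Take one shift against the geometry's own level. Going from B3LYP-D3(BJ)/def2-SVP to M06-2X/6-311+G(d,p)//B3LYP-D3(BJ)/def2-SVP, in electronic energy in the gas phase, raises the barrier, counted from the reactant at its lowest located minimum, by 5.5 kcal/mol.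

And what does a surrounding continuum do? Going from the gas phase to the SMD (solvation model based on density) continuum model of toluene at B3LYP-D3(BJ)/def2-SVP, in electronic energy, moves the barrier, counted from the reactant at its lowest located minimum, by 0.3 kcal/mol: the two values count as about the same. Going from the gas phase to the SMD (solvation model based on density) continuum model of acetonitrile at B3LYP-D3(BJ)/def2-SVP, in electronic energy, moves the barrier, counted from the reactant at its lowest located minimum, by 0.5 kcal/mol: the two values count as about the same.

Where does the step lead? The opening shows a reaction energy of 23.2 kcal/mol at ωB97M-V/def2-TZVP//B3LYP-D3(BJ)/def2-SVP in the gas phase, in electronic energy, between the minima at the two ends of the path. The calculation adds a reaction energy of 19.4 kcal/mol at ωB97M-V/def2-TZVP//B3LYP-D3(BJ)/def2-SVP in the gas phase, in electronic energy, between the reactant and the product, each at its lowest located minimum. The blind forecast of 9.0 kcal/mol for the reaction energy in electronic energy between the reactant and the product, each at its lowest located minimum at ωB97M-V/def2-TZVP//B3LYP-D3(BJ)/def2-SVP in the gas phase turned out 10.4 kcal/mol too low.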